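How high is the barrier of this step, when I keep meeting several numbers for one and the same saddle point?

Let us go slowly and start with the drawing: `[CH:9]#[N+:3][S-:7].CC(=O)O[CH:1]=[C:2](C)C>>CC(=O)O[C@@H:1]1[CH:9]=[N:3][S:7][C:2]1(C)C`. In the alkene, C1 carries one hydrogen and the oxygen of the acetoxy group, while its neighbour C2 carries two methyl groups. In the other partner, C9 carries one hydrogen and is joined to N3, and N3 is joined to S7. The new bonds are C9-C1 and S7-C2, while C1-C2 drops to a single bond and C9-N3 drops from a triple to a double bond. The product, `CC(=O)O[C@@H]1C=NSC1(C)C`, has a five-membered ring. As drawn, from left to right, this step is a 1,3-dipolar cycloaddition of a nitrile sulfide to an alkene.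

Now, what might one guess before any calculation? The forecaster reasoned that this dipole should react readily with an alkene rich in electrons. It expected the two methyl groups on C2 to add a penalty to the barrier. For the overall energy, the forecaster reasoned that trading two pi bonds for two new ring bonds would release a great deal. It expected the weaker bonds to sulfur to give some of that back.

Before we look at any energy, we have to fix a convention: unless something else is named, an energy here is an electronic energy at ωB97M-V/def2-TZVP on geometries from B3LYP-D3(BJ)/def2-SVP in the gas phase, and a barrier is counted from the separated molecules. On that footing the step has an 11.3 kcal/mol barrier in electronic energy above the separated molecules at ωB97M-V/def2-TZVP//B3LYP-D3(BJ)/def2-SVP in the gas phase. The blind forecast of 13.0 kcal/mol for the barrier in electronic energy above the separated molecules at ωB97M-V/def2-TZVP//B3LYP-D3(BJ)/def2-SVP in the gas phase came out 1.7 kcal/mol too high, which counts as a hit.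

So that is one number, and here is where the others come from. First, move the starting point of the count. The two partners can also sit together as a complex, and from there the climb is a 20.5 kcal/mol barrier in electronic energy above the complex of the two partners at ωB97M-V/def2-TZVP//B3LYP-D3(BJ)/def2-SVP in the gas phase. Counted from the complex of the two partners the barrier in electronic energy at B3LYP-D3(BJ)/def2-SVP in the gas phase is 11.0 kcal/mol higher than counted from the separated molecules. Keep basis-set superposition in mind: with a double-zeta basis, partners that sit close use each other's basis functions, so the complex and the saddle point both come out a few kcal/mol too low relative to the separated molecules.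

Second, keep the geometries as they are and change the method that supplies the energies. The barrier in electronic energy above the separated molecules in the gas phase, always with the saddle point and the minima on both sides as optimised at B3LYP-D3(BJ)/def2-SVP, comes to 6.5 kcal/mol at B3LYP-D3(BJ)/def2-SVP, 6.2 kcal/mol at B3LYP-D3(BJ)/6-31G(d), 10.6 kcal/mol at M06-2X/6-311+G(d,p), 12.5 kcal/mol at M06-2X/def2-TZVP and 11.3 kcal/mol at ωB97M-V/def2-TZVP. Set against the level of the geometries, going from B3LYP-D3(BJ)/def2-SVP to B3LYP-D3(BJ)/6-31G(d)//B3LYP-D3(BJ)/def2-SVP, in electronic energy in the gas phase, moves the barrier, counted from the separated molecules, by 0.3 kcal/mol, which counts as about the same. Likewise, going from B3LYP-D3(BJ)/def2-SVP to M06-2X/6-311+G(d,p)//B3LYP-D3(BJ)/def2-SVP, in electronic energy in the gas phase, raises the barrier, counted from the separated molecules, by 4.1 kcal/mol. And going from B3LYP-D3(BJ)/def2-SVP to M06-2X/def2-TZVP//B3LYP-D3(BJ)/def2-SVP, in electronic energy in the gas phase, raises the barrier, counted from the separated molecules, by 6.0 kcal/mol.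

That leaves the question of where the step leads. The path shows a reaction energy of -41.5 kcal/mol in electronic energy between the minima at the two ends of the path at ωB97M-V/def2-TZVP//B3LYP-D3(BJ)/def2-SVP in the gas phase. The calculation also gives a reaction energy of -31.8 kcal/mol in electronic energy between the minima at the two ends of the path at B3LYP-D3(BJ)/def2-SVP in the gas phase. The step carries a reaction energy of -51.1 kcal/mol in electronic energy between the separate, relaxed molecules of the two sides at ωB97M-V/def2-TZVP//B3LYP-D3(BJ)/def2-SVP in the gas phase. The blind forecast of -45.0 kcal/mol for the reaction energy in electronic energy between the separate, relaxed molecules of the two sides at ωB97M-V/def2-TZVP//B3LYP-D3(BJ)/def2-SVP in the gas phase came out 6.1 kcal/mol too high.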